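Every bond present at the start is present at the end, and the drawing of the end repeats the drawing of the start. The step, each time, is a turn about the bond linking two aromatic rings, through the flat form. What changes is the position of one ring against its partner, and this discussion follows that change through a set of molecules that share the motion. The source of both energies and geometries is OrbMol v2, a neural network potential. The account opens with each drawing and the atoms that flank its axis.

Case A is `Fc1ccc([C@H:6](n2ccnc2)[c:1]2c[nH][cH:8][c:7]2-[c:4]2[cH:2]ccc[c:5]2Cl)cc1`; its moving part, C7-C4, joins a pyrrole ring to a benzene ring. The carbon attached to C1 holds a fluorophenyl ring, an imidazole ring attached through nitrogen, and H6. Of the four atoms beside the axis of case A, C5 bears a chlorine, C2 bears a hydrogen, C1 bears a branched alkyl carbon and C8 bears a hydrogen. In the flat form of case A C1 lines up with C2, and C8 with C5. Where C1 of case A passes C2, the nearest approach is H6···H2 at 1.95 Å. The angle between the two ring planes of case A reads 2° in the transition state, against about 70° in the first minimum and about 60° in the second minimum.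

Case B is `Cc1c[c:11](Cl)[c:16](-[n:13]2[c:14]([S:10]CC(=O)Nc3ccccc3Cl)nc(C)[cH:15]2)[cH:12]c1`; its moving part, N13-C16, joins a nitrogen of an imidazole ring to a carbon of a benzene ring. From S10 a methylene group leads to an amide that ends in a chlorophenyl ring, and each ring of the axis also carries a methyl group. Next to the axis of case B, C14 bears a sulfur substituent, C15 bears a hydrogen, C11 bears a chlorine and C12 bears a hydrogen. Going through the plane brings C14 of case B past C12 and C15 past C11. Where C14 of case B passes C12, the nearest approach is S10···H12 at 2.18 Å. The angle between the two ring planes of case B moves from about 85° through 0° in the transition structure to about 80°.

Case C is `CN1CCN(CCCNc2cc3n[c:20]([OH:23])[c:18](-[c:21]4[c:19](Cl)ccc[c:24]4[Cl:22])[cH:17]c3cn2)CC1`; its moving part, C18-C21, joins a fused pair of pyridine rings to a benzene ring. The other pyridine ring carries a propyl chain, attached through an amine nitrogen, that ends in a methylpiperazine ring. Next to the axis of case C, C17 bears a hydrogen, C20 bears a hydroxy group, C24 bears a chlorine and C19 bears a chlorine. At the saddle point C20 of case C faces C24 and C17 faces C19. O23 is the oxygen on C20, and Cl22 sits on C24. Where C20 of case C passes C24, O23···Cl22 closes to 2.68 Å at the saddle point. At the transition state the angle between the two ring planes of case C comes to 8°; it is about 75° in the first minimum and about 75° in the second minimum.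

Read side by side, the axes of case A and case C join carbon to carbon, whereas that of case B joins nitrogen to carbon. How do the barriers rank across these molecules? The zero is the starting minimum, in gas-phase electronic energy. The computation yields a saddle point 7.5 kcal/mol above the start for case A and a barrier of 13.8 kcal/mol for case B. The same procedure returns a climb of 33.1 kcal/mol to the saddle point for case C. Each barrier comes from one starting conformer only. Start and end can also be set against each other. The end minus the start of case A comes to 0.3 kcal/mol, and the two count as level. The end minus the start of case B is 0.2 kcal/mol, too little to call one the lower. The end minus the start of case C comes to 0.0 kcal/mol, and the two count as level. The barriers rise in the order case A, case B, case C. That order belongs to the set as drawn, with its own flanking groups on each axis. These are different molecules, so a gap in barrier need not come from the axis alone. Each case carries its own rings and chains away from the axis as well. The potential mimics ωB97M-V/def2-TZVPD. The pairings of flanking atoms given above belong to the crossing that was followed. Each molecule has one located transition state here, and more may exist.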